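What did the forecaster have to go on? It had the drawing of one step, the bonds that change, the level, the medium and the question asked, but no energy, no length and no bond order. The step as drawn is `C/[C:1]([CH3:9])=[C:7](\c1ccc([N+](=O)[O-])cc1)[CH:2]=[O:8]>>C[C:1](=[CH2:9])/[C:7](c1ccc([N+](=O)[O-])cc1)=[CH:2]\[OH:8]`. As drawn, from left to right, this step is a [1,5] sigmatropic shift of hydrogen from a methyl group, cis to the carbonyl group, to the oxygen of an enone or enal, giving a dienol.

What can anyone read off that drawing? The methyl carbon C9 stands on C1, and C1 is double-bonded to C7. C7 carries the nitrophenyl ring and C2, and C2 is double-bonded to O8. H9 leaves C9 and ends on O8: H9-C9 breaks and H9-O8 forms. In the drawn product C9-C1 has risen to a double bond, C1-C7 has dropped to a single bond, C7-C2 has risen to a double bond and C2-O8 has dropped to a single bond. The drawing stops there, and everything beyond it had to be reasoned.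

Which end of the step should lie higher? The forecaster reasoned that trading a carbon-hydrogen bond for an oxygen-hydrogen bond should pay on its own. It argued that giving up a carbonyl double bond for a carbon-carbon double bond would cost more, so the step should be endothermic. What about the barrier? The forecaster pictured an ordered cyclic arrangement in which the hydrogen would bridge two atoms poorly aligned for it. It reasoned that this poor alignment would set the height of the barrier. And the look of the transition state? The forecaster reasoned that this endothermic step should have a transition state resembling the product. It expected H9-C9 to be stretched and H9-O8 to be already short at that point. It guessed a length for each of the two bonds. It concluded that the transition state would be late.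

Each of these claims now needs its number, and the height of the climb comes up for testing. Energies need a stated footing: unless something else is named, an energy here is an electronic energy at ωB97M-V/def2-TZVP on geometries from B3LYP-D3(BJ)/def2-SVP in the gas phase and a barrier is counted from the reactant at its lowest located minimum. For this step the calculation gives a barrier that comes to 28.3 kcal/mol above the reactant at its lowest located minimum, in electronic energy at ωB97M-V/def2-TZVP//B3LYP-D3(BJ)/def2-SVP in the gas phase. The blind forecast of 35.0 kcal/mol for the barrier in electronic energy above the reactant at its lowest located minimum at ωB97M-V/def2-TZVP//B3LYP-D3(BJ)/def2-SVP in the gas phase lies 6.7 kcal/mol over the calculated value.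

What separates the two ends of the path? Between them stands a reaction energy that comes to 6.1 kcal/mol between the reactant and the product, each at its lowest located minimum, in electronic energy at ωB97M-V/def2-TZVP//B3LYP-D3(BJ)/def2-SVP in the gas phase.

Next come the two bonds to the moving hydrogen, and a length means little without its starting and finishing values. The computed path opens with H9-C9 measuring 1.10 Å at the reactant end of the path and closes with H9-O8 measuring 0.97 Å at the product end of the path. The bond to oxygen, at the saddle point, shows H9-O8 measuring 1.25 Å at the transition state. The forecast of 1.25 Å for H9-O8 is exactly the calculated value and counts as a hit. The bond to carbon, at that same point, shows H9-C9 measuring 1.38 Å. The forecast of 1.40 Å for H9-C9 is 0.02 Å longer than the calculated value and counts as a hit.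

Lengths alone leave open what the rest of the chain is doing, so bond orders have to be brought in. Here by bond order is meant the Wiberg bond order in the IAO basis, by charge the IAO charge, at B3LYP-D3(BJ)/def2-SVP. The two chain bonds drawn single in the reactant show a C9-C1 bond order of 1.39 at the transition state and a C7-C2 bond order of 1.35. The two drawn double in the reactant show a C1-C7 bond order of 1.30 and a C2-O8 bond order of 1.46. The bonds to the hydrogen itself carry an H9-O8 bond order of 0.41 and an H9-C9 bond order of 0.44.

Does charge move with the hydrogen? Each atom has to be read at both points of the path. The calculation has H9 with a charge of 0.16 e at the reactant end of the path and then H9 with a charge of 0.27 e at the transition state. The carbon it leaves has C9 with a charge of -0.39 e at the reactant end of the path and then C9 with a charge of -0.45 e at the transition state. The oxygen it goes to has O8 with a charge of -0.39 e at the reactant end of the path and then O8 with a charge of -0.40 e at the transition state.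

How far have the two bonds to hydrogen come at the saddle point? H9-O8 stands at 50% of its change in bond order, and H9-C9 stands at 55% of its change in bond order. On average the two forming and breaking bonds stand at 52% of their change in bond order, and the optimised structure has a synchronicity of 0.96 at the transition state. H9-C9 and H9-O8 are about equally far along at the transition state. The path runs in one stage. As for the place of the saddle point on the path, the blind forecast that the transition state would be late does not hold: the transition state is central.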